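`O=[c:5]1[o:8][c:9](-c2cccc(-c3ccc(Cl)cc3)c2)[n:4][s:2]1`

The drawn molecule has a five-membered ring. Going round it, the atoms are S2, C5, O8, C9 and N4, and N4 closes back onto S2. C5 sits between sulfur and oxygen and carries a doubly bonded oxygen outside the ring. C9 sits between O8 and N4 and carries the only substituent, a phenyl ring that holds a para-chlorophenyl ring at its meta position. With labels, the step reads `O=[c:5]1[o:8][c:9](-c2cccc(-c3ccc(Cl)cc3)c2)[n:4][s:2]1>>O=[C:5]=[O:8].Clc1ccc(-c2cccc([C:9]#[N+:4][S-:2])c2)cc1`. The step drawn here, read from left to right, is a loss of carbon dioxide from a 1,3,4-oxathiazol-2-one to a nitrile sulfide.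

Which bonds have to change? Two bonds break, C9-O8 and S2-C5, and the ring opens. C5 departs with O8 and its outer oxygen as carbon dioxide. The aryl group stays on C9, and the chain C9, N4, S2 remains. In the drawn product C9-N4 is a triple bond and C5-O8 a double bond, with a formal plus charge on N4 and a formal minus charge on S2.

Where do the structures of this step come from? The saddle point and the minima on both sides were optimised at B3LYP-D3(BJ)/def2-SVP. The other two levels, B3LYP-D3(BJ)/def2-TZVP and PBE0-D3(BJ)/def2-SVP, are single points on those geometries.

How high is the barrier, and how far does its number differ from level to level? Throughout, barriers are counted from the reactant at its lowest located minimum; unless something else is named they are given in electronic energy, in the gas phase, at B3LYP-D3(BJ)/def2-SVP.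

What does a change of basis set alone do to the barrier? Going from B3LYP-D3(BJ)/def2-SVP to B3LYP-D3(BJ)/def2-TZVP//B3LYP-D3(BJ)/def2-SVP, in electronic energy in the gas phase, moves the barrier, counted from the reactant at its lowest located minimum, by 0.7 kcal/mol, which counts as about the same.

And a change of functional, with the basis set kept? Going from B3LYP-D3(BJ)/def2-SVP to PBE0-D3(BJ)/def2-SVP//B3LYP-D3(BJ)/def2-SVP, in electronic energy in the gas phase, raises the barrier, counted from the reactant at its lowest located minimum, by 6.2 kcal/mol.

Where, then, do the barriers themselves stand? With the saddle point and the minima on both sides kept as optimised at B3LYP-D3(BJ)/def2-SVP, the barrier in electronic energy above the reactant at its lowest located minimum in the gas phase comes to 33.8 kcal/mol at B3LYP-D3(BJ)/def2-SVP, 33.1 kcal/mol at B3LYP-D3(BJ)/def2-TZVP and 40.0 kcal/mol at PBE0-D3(BJ)/def2-SVP.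

How do the two sides of the step lie against each other, once the ring and its two fragments are apart? For the ring against carbon dioxide and the nitrile sulfide, the calculation gives a 14.8 kcal/mol reaction energy in electronic energy between the separate, relaxed molecules of the two sides at B3LYP-D3(BJ)/def2-SVP in the gas phase. Next stands an 11.8 kcal/mol reaction energy in electronic energy between the separate, relaxed molecules of the two sides at B3LYP-D3(BJ)/def2-TZVP//B3LYP-D3(BJ)/def2-SVP in the gas phase. The third entry is a 21.8 kcal/mol reaction energy in electronic energy between the separate, relaxed molecules of the two sides at PBE0-D3(BJ)/def2-SVP//B3LYP-D3(BJ)/def2-SVP in the gas phase. Outside that comparison, for steps of this kind the more reliable ωB97M-V/def2-TZVP puts the barrier about 8 kcal/mol higher than B3LYP-D3(BJ)/def2-TZVP does, which would make it about 41 kcal/mol for this step. ωB97M-V/def2-TZVP also gives this step a reaction energy of +22.1 kcal/mol.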